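In the step `CN=[C:2]=[N:4]C.Fc1cc(F)cc([C:6](=[O:3])[OH:7])c1>>C/N=[C:2](/[NH:4]C)[O:3][C:6](c1cc(F)cc(F)c1)=[O:7]`, the central carbon C2 stands between two nitrogen atoms, and each nitrogen carries a methyl group; N4 is one of the two. On the acid side, the carboxyl carbon C6 is attached to a benzene ring with two fluorine atoms. C6 bears the carbonyl oxygen O3 and the hydroxyl oxygen O7, and O7 bears H7. As drawn, from left to right, this step is an addition of a carboxylic acid to a carbodiimide over a ring of six, giving the O-acylisourea. As drawn, N4-H7 and C2-O3 form and O7-H7 breaks, so H7 passes from O7 to N4. In the same drawing, N4-C2 drops to a single bond, O3-C6 drops to a single bond and C6-O7 rises to a double bond.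

From the structures one would expect the two fluorine atoms to make the acid proton more mobile. The forecaster reasoned that N4 would engage H7 strongly before O3 had built much of its bond to C2. The forecaster concluded that N4-H7 would change before O7-H7. C2-O3 would then close in a second stage, so the path should run in two stages. The forecaster judged that the transition state should be central in overall progress. The forecaster argued that the cyclic arrangement and the electron-poor acid should keep the barrier in check.

Throughout the discussion, energies are given in electronic energy at B3LYP-D3(BJ)/def2-SVP in the gas phase, unless something else is named, and a barrier is counted from the complex of the two partners. As for the terms used for the bonds, by bond order is meant the Wiberg bond order in the IAO basis, by charge the IAO charge. The atoms to watch on the climb are H7, O7 and N4, and then C2 and O3. 25% into the stretch of the path in which the bonds change, the electronic energy at B3LYP-D3(BJ)/def2-SVP in the gas phase stands at 13.4 kcal/mol above the complex of the two partners; N4-H7 is 1.24 Å long (bond order 0.47), C2-O3 is 2.19 Å long (0.14), O7-H7 is 1.26 Å long (0.39).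

Where does the transition state lie? The transition state lies at 30% of the stretch of the path in which the bonds change. On the position of the saddle point, the blind forecast that the transition state would be central holds: the three forming and breaking bonds have made 51% of their change in bond order at the transition state, on average: by that measure (under 40% early, over 60% late) it is central; where it lies on the way, in per cent of the stretch, is another measure.

Do the bonds change together or one after the other? Along the path C2-O3 lags behind O7-H7. Turning to the two bonds at H7, the blind forecast that N4-H7 would change before O7-H7 along the path does not hold: along the path O7-H7 and N4-H7 change together. The forecast that the path would run in two stages does not hold: the path runs in one stage.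

How high is the barrier? The calculation gives a 15.2 kcal/mol barrier in electronic energy above the complex of the two partners at ωB97M-V/def2-TZVP//B3LYP-D3(BJ)/def2-SVP in the gas phase. The path's own profile has a 13.8 kcal/mol barrier in electronic energy above the complex of the two partners at B3LYP-D3(BJ)/def2-SVP in the gas phase. The blind forecast of 14.0 kcal/mol for the barrier in electronic energy above the complex of the two partners at B3LYP-D3(BJ)/def2-SVP in the gas phase came out 0.2 kcal/mol too high, which counts as a hit.

Beyond the saddle point the bond to watch is C2-O3. 77% into the stretch of the path in which the bonds change, the electronic energy at B3LYP-D3(BJ)/def2-SVP in the gas phase stands at 4.2 kcal/mol above the complex of the two partners; N4-H7 is 1.02 Å long (bond order 0.80), C2-O3 is 1.53 Å long (0.78), O7-H7 is 1.68 Å long (0.09). At 77% of that stretch the path is not yet at its end: the energy there lies 9.9 kcal/mol above the minimum at the product end of the path. The step has a -5.7 kcal/mol reaction energy in electronic energy between the minima at the two ends of the path at B3LYP-D3(BJ)/def2-SVP in the gas phase.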